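`N#CC[C:8]1=[CH:5][CH2:6][S:4][CH:7]=[CH:9]1`

A: The saturated carbon C6 sits between S4 and C5, and the cyanomethyl group stands on C8, the ring neighbour of C5. The ring runs on from C8 through C9 and C7 back to S4.

B: And the step as drawn?

A: The step is drawn as `N#CC[C:8]1=[CH:5][CH2:6][S:4][CH:7]=[CH:9]1>>N#CC/[C:8]([CH:5]=[CH2:6])=[CH:9]/[CH:7]=[S:4]`.

B: Which bonds have to change?

A: S4-C6 breaks. S4-C7 rises to a double bond, C6-C5 rises to a double bond, and C8-C9 rises to a double bond. C5-C8 drops to a single bond, and C9-C7 drops to a single bond. The open chain keeps the cyanomethyl group on C8, with a methylene end at C6 and a sulfur end at C7. As drawn, from left to right, this step is a six-electron ring opening of a 2H-thiopyran, in which the bond from sulfur to the saturated ring carbon breaks, to an open-chain thiocarbonyl compound with a cis middle double bond.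

B: What would one expect from the structures alone?

A: The forecaster reasoned that a carbon-sulfur double bond was a poor pi bond, so the open chain should lie above the ring. The transition state should then be late, with S4-C6 stretched and the double bond to sulfur largely formed.

B: One stage or several?

A: The forecaster assumed a concerted opening, one smooth stage with a single transition state and no intermediate.

B: And the height of the climb?

A: The forecaster argued that the weak pi bond to sulfur should make this opening harder than in oxygen analogues.

B: Then let us follow the path. Which bond do we watch?

A: S4-C6, by its length and its bond order. Charges are IAO charges and bond orders are Wiberg bond orders in the IAO basis. Energies are given in electronic energy at B3LYP-D3(BJ)/def2-SVP in the gas phase and a barrier is counted from the minimum at the reactant end of the path, unless something else is named. For S4-C6, 5% into the stretch of the path in which the bonds change, the electronic energy at B3LYP-D3(BJ)/def2-SVP in the gas phase stands at 8.3 kcal/mol above the minimum at the reactant end of the path; S4-C6 is 2.00 Å long (bond order 0.93).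

B: Where does the transition state lie?

A: The transition state comes at 67% of the stretch of the path in which the bonds change. The blind forecast that the transition state would be late holds: judged by how far the bond change has come at the transition state, 76% (under 40% early, over 60% late), the transition state is late; the per cent of the stretch says where it lies on the way, which is another measure.

B: And S4-C6 at that place?

A: For S4-C6, 67% into the stretch of the path in which the bonds change, the electronic energy at B3LYP-D3(BJ)/def2-SVP in the gas phase stands at 25.7 kcal/mol above the minimum at the reactant end of the path; S4-C6 is 2.62 Å long (bond order 0.30). The point at 67% of that stretch is not the path's end: its energy stands 2.8 kcal/mol above the minimum at the product end of the path. The calculation gives a reaction energy of 22.9 kcal/mol between the minima at the two ends of the path, in electronic energy at B3LYP-D3(BJ)/def2-SVP in the gas phase.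

B: How high is the barrier?

A: The barrier comes out as a 33.4 kcal/mol barrier above the minimum at the reactant end of the path, in electronic energy at ωB97M-V/def2-TZVP//B3LYP-D3(BJ)/def2-SVP in the gas phase. The path itself has a 25.7 kcal/mol barrier above the minimum at the reactant end of the path, in electronic energy at B3LYP-D3(BJ)/def2-SVP in the gas phase. The blind forecast of 30.0 kcal/mol for the barrier in electronic energy above the minimum at the reactant end of the path at B3LYP-D3(BJ)/def2-SVP in the gas phase lies 4.3 kcal/mol over the calculated value.

B: And how many stages does the path run in?

A: The blind forecast that the path would run in one stage holds: the path has a single stage.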